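`C[B:5](C)[O:9][C:1](c1cccc(Cl)c1)=[CH2:4].[CH2:6]=[O:2]`

The bonds to settle are C4-C6, B5-O2 and O9-B5, in the step `C[B:5](C)[O:9][C:1](c1cccc(Cl)c1)=[CH2:4].[CH2:6]=[O:2]>>C[B:5](C)[O:2][CH2:6][CH2:4][C:1](c1cccc(Cl)c1)=[O:9]`.

The step drawn here, read from left to right, is an aldol addition of a boron enolate to an aldehyde over a ring of six in which boron passes from the enolate's oxygen to the aldehyde's.

What stands on the left of the arrow? Two separate molecules. One, `[CH2:4]=[C:1]([O:9][B:5](C)C)c1cccc(Cl)c1`, is the boron enolate: a double bond joins C1 to C4, and O9 bridges C1 and B5. The other, `[CH2:6]=[O:2]`, is formaldehyde, whose double bond joins C6 to O2.

What stands on the right? One molecule, `C[B:5](C)[O:2][CH2:6][CH2:4][C:1](=[O:9])c1cccc(Cl)c1`, an aryl ketone. C1 is its carbonyl carbon and O9 its carbonyl oxygen. From C1 runs a chain of two methylene carbons, C4 and then C6, and the chain ends at O2, which carries B5.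

Which bonds are new and which are gone? C4-C6 forms, a new carbon-carbon bond between the methylene end of the enolate and the carbon of formaldehyde. B5-O2 forms, a new boron-oxygen bond to the former aldehyde oxygen. O9-B5 breaks, and O9 keeps its bond to C1 alone.

What becomes of the double bonds? C4-C1 drops to a single bond. C1-O9 rises to a double bond. O2-C6 drops to a single bond.

What sits at the reacting atoms? B5 bears two methyl groups. C1 bears a benzene ring with a chlorine meta to C1. C4 and C6 each bear two hydrogens.

Geometries, harmonic frequencies and energies are all computed at B3LYP-D3(BJ)/def2-SVP in the gas phase; in this class two molecules become one; the two reaction energies told here are taken between the separate, relaxed molecules of the two sides, as the product side's energy less the reactant side's; ideal gases, 1 atm for each species, 298.15 K: so the free energies are defined; the entropy term is the step's change of entropy times minus the temperature, and entropy that is lost gives that term a plus sign.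

For this step the calculation gives a reaction energy of -36.7 kcal/mol in electronic energy and of -20.5 kcal/mol in free energy: its correction is +16.2 kcal/mol.

The entropy term, taken alone, is +12.4 kcal/mol: joining two molecules into one turns translation and rotation into vibration; the remaining +3.8 kcal/mol of the correction comes from zero-point energy and thermal enthalpy.

Taking every class together, over 30,148 computed steps in which two molecules become one, none larger than 28 non-hydrogen atoms, the correction has a median of +18.1 kcal/mol, and four in five lie between +16.0 kcal/mol and +19.8 kcal/mol; for a step whose class is not counted, that gives the rule by the count of molecules: electronic reaction energy plus 18.1 kcal/mol, margin 2.1 kcal/mol. That margin comes from the classes counted, most of them cycloadditions, and does not hold for every class: many steps that join two molecules add only about 15 kcal/mol.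

In this class by itself 70 steps are counted: a median correction of +16.3 kcal/mol, with four in five from +15.0 kcal/mol to +16.9 kcal/mol; this step's own correction lies inside that range.

To estimate the reaction energy in free energy of a further step of this class, add 16.3 kcal/mol to its electronic reaction energy and allow a margin of 1.3 kcal/mol (how far that range reaches from its median: at least four in five of the counted steps stay within that margin); it is the correction's spread that the margin measures: how accurate the reaction energy is at this level is another matter.

Here the rule by the count of molecules yields -18.6 kcal/mol and the calculation -20.5 kcal/mol: a gap of 1.9 kcal/mol, inside that rule's margin of 2.1 kcal/mol.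

With the class known, -36.7 kcal/mol plus 16.3 kcal/mol comes to -20.4 kcal/mol, which leaves 0.1 kcal/mol to the computed -20.5 kcal/mol, inside the class's margin of 1.3 kcal/mol; on this step the class's rule is the closer of the two.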